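Study notes on one step, read from the reactant end. All the drawn bonds still stand at this end: `COC(=O)C[N@H+:6](C)[BH3-:1].C[CH:4]=[O:5]>>COC(=O)C[N:6](C)[BH2:1].C[CH2:4][OH:5]`. As drawn, from left to right, this step is a transfer of two hydrogens from an amine borane to a carbonyl group.

Left side first. N6 carries H6, a methyl group and the methylene that leads to the ester group, and it is bonded to B1. B1 carries H1. C4 is the carbonyl carbon: it bears a methyl group and is doubly bonded to O5. N6 has the formal plus charge and B1 the formal minus charge; on the right side neither atom has a formal charge. The ester group carries no label, and none of its bonds changes as drawn.

Right side now. The former H6 is bonded to O5 and the former H1 is bonded to C4. So two bonds form, H6-O5 and H1-C4, and two break, H6-N6 and B1-H1. C4-O5 drops to a single bond. N6 and B1 each give up one hydrogen, and C4 and O5 each take one.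

The drawing stops there. What remains open is where the transition state lies, how far the bonds have moved at that point, and how high it stands. Conventions for all that comes below: energies are given in electronic energy at B3LYP-D3(BJ)/def2-SVP in the gas phase and a barrier is counted from the complex of the two partners, unless something else is named. Also, the charges are IAO charges and the bond orders are of Wiberg's kind, in the IAO basis.

Where on the path does the transition state lie? The transition state lies at 46% of the stretch of the path in which the bonds change.

How far have the bond orders moved at that point? The four forming and breaking bonds have made 42% of their change in bond order at the transition state, on average: by that measure (under 40% early, over 60% late) it is central; where it lies on the way, in per cent of the stretch, is another measure.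

How high does the transition state stand? The climb comes to a 14.5 kcal/mol barrier at B3LYP-D3(BJ)/def2-SVP in the gas phase, in electronic energy, above the complex of the two partners. Beside it stands an 18.9 kcal/mol barrier at ωB97M-V/def2-TZVP//B3LYP-D3(BJ)/def2-SVP in the gas phase, in electronic energy, above the complex of the two partners. The path runs in one stage.

Now watch H6 with its two partners, N6 and O5, and H1 with its two partners, B1 and C4. 51% of the way along the stretch of the path in which the bonds change, the electronic energy at B3LYP-D3(BJ)/def2-SVP in the gas phase lies 13.5 kcal/mol above the complex of the two partners; H6-O5 measures 1.21 Å (bond order 0.45), H1-C4 measures 1.28 Å (0.56), H6-N6 measures 1.28 Å (0.42), B1-H1 measures 1.45 Å (0.39).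

Keep the same four bonds in view: H6-O5 and H1-C4 on one side, H6-N6 and B1-H1 on the other. 97% of the way along that stretch, the energy lies at -5.1 kcal/mol; H6-O5 measures 0.97 Å (bond order 0.81), H1-C4 measures 1.11 Å (0.87), H6-N6 measures 1.92 Å (0.06), B1-H1 measures 1.91 Å (0.07).

The path goes on beyond the point at 97% of that stretch: the energy there is still 13.7 kcal/mol above the minimum at the product end of the path. The calculation gives a reaction energy of -18.8 kcal/mol at B3LYP-D3(BJ)/def2-SVP in the gas phase, in electronic energy, between the minima at the two ends of the path.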